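The methyl member: `C/[CH:9]=[N+:5](/C)[O-:4].N#C[C:6]#[C:7]C#N>>C[C@H:9]1[N:5](C)[O:4][C:7](C#N)=[C:6]1C#N`

The cyclopropyl member: `C/[N+:5]([O-:4])=[CH:9]/C1CC1.N#C[C:6]#[C:7]C#N>>C[N:5]1[O:4][C:7](C#N)=[C:6](C#N)[C@H:9]1C1CC1`

The two reactions shown share their class: either one, taken from left to right as drawn, is a 1,3-dipolar cycloaddition of a nitrone to an alkyne.

The left-hand side of both reactions holds the same alkyne, with C6 and C7 joined by a triple bond and a cyano group on each of these two carbons. Its partner on that side is a nitrone, drawn with a C9-N5 double bond, a positive formal charge on N5 and a negative formal charge on O4. The right-hand side of each reaction is one neutral molecule, in which C9, N5, O4, C7 and C6 make up a five-membered ring. This ring has two bonds that the left-hand side lacks: C9-C6 forms, and O4-C7 forms. C9-N5 drops to a single bond, and C6-C7 drops to a double bond. No link between two atoms is gone, while the formal charges on N5 and O4 are. The one group changed from one reaction to the other is the group on C9: a methyl group in the methyl member, a cyclopropyl group in the cyclopropyl member. On the left-hand side this group sits directly on C9, an atom of the C9-N5 double bond. On the right-hand side it sits on the same atom, now the ring carbon bonded to N5 and C6.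

A difference of 1.0 kcal/mol or less is too close to call; above that, the lower reaction energy is the more negative or less positive one; either member's reaction energy is a difference between the separate, relaxed molecules of the two sides: right-hand side less left-hand side; the four reaction energies are computed at B3LYP-D3(BJ)/def2-SVP for the gas phase; the same structures, optimised at B3LYP-D3(BJ)/def2-SVP, are used for both kinds of energy, and the harmonic frequencies come from that level; the zero-point-corrected energy of a molecule is its electronic energy together with what its harmonic vibrations hold at absolute zero. The methyl member has a reaction energy of -47.4 kcal/mol in electronic energy, the cyclopropyl member one of -48.4 kcal/mol; neither is named as the lower, since 1.0 kcal/mol is too close to call. Taken in the zero-point-corrected energy, the reaction energy is -44.0 kcal/mol in the methyl member's case and -45.1 kcal/mol in the cyclopropyl member's; the two differ by 1.1 kcal/mol, with the cyclopropyl member the lower. Run the cyclopropyl member's reaction forwards and the methyl member's backwards, on paper: the energy of that exchange is the cyclopropyl member's reaction energy less the methyl member's. As the kind of energy changes, the methyl member's reaction energy shifts by +3.4 kcal/mol, the cyclopropyl member's by +3.3 kcal/mol; the difference reads -1.0 kcal/mol in electronic energy and -1.1 kcal/mol in the zero-point-corrected energy and so changes by 0.1 kcal/mol. From 307 reactions of this class 301 pairs were formed and counted: this change of the kind of energy shifts a reaction energy by 4.0 kcal/mol and the difference within a pair by 0.2 kcal/mol, median sizes; in eight pairs out of ten the difference changes by at most 0.4 kcal/mol; ranking is possible in electronic energy for 193 pairs: in the zero-point-corrected energy the ranking comes out the same in 187, opposite in none, too close to call in 6; this pair was itself counted. In the case of one more pair from this class, no correction is applied: the difference in electronic energy is taken over in the zero-point-corrected energy, and eight times out of ten that misses by 0.4 kcal/mol or less; the ranking is kept in 187 of 193 ranked pairs; single reaction energies are shifted at least twice as much, 4.0 kcal/mol against 0.2 kcal/mol in the median; the counts compare one setting with the other and give no verdict on the harmonic treatment. This pair: a change of 0.1 kcal/mol in the difference, within the 0.4 kcal/mol that covers eight pairs in ten; in electronic energy no lower member can be named, while in the zero-point-corrected energy the cyclopropyl member lies lower.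

How often such an estimate holds was counted on some computed cases of the class; for further cases it may hold less often.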